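Let's start with the drawing: `C[C:5](/[CH:2]=[CH:7]/c1ccncc1)=[N+:9]=[N-:8]>>C[C:5]1=[CH:2][C@H:7](c2ccncc2)[N:8]=[N:9]1`. What sits on the reacting atoms? C5 carries a methyl group and is doubly bonded to N9, which bears the positive formal charge. N9 is doubly bonded to the terminal nitrogen N8, which bears the negative one. C2, next to C5, carries a hydrogen. C7, at the other end of the alkene, carries a hydrogen and a pyridine ring, attached through the ring carbon opposite the ring nitrogen. Now read across the arrow. C7-N8 is the new bond, C7-C2 and C5-N9 drop to single bonds and C2-C5 rises to a double bond. The product holds a five-membered ring, and both formal charges are gone.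

The step drawn here, read from left to right, is a 1,5-electrocyclisation of a vinyldiazo compound to a 3H-pyrazole.

How high is the barrier for this step? And when you quote it, which number do you mean? One saddle point can carry several, so let's go through them in turn.

Energies are given in electronic energy at ωB97M-V/def2-TZVP//B3LYP-D3(BJ)/def2-SVP in the gas phase and a barrier is counted from the minimum at the reactant end of the path, unless something else is named. On that footing, the calculation puts the step at a 22.8 kcal/mol barrier above the minimum at the reactant end of the path, in electronic energy at ωB97M-V/def2-TZVP//B3LYP-D3(BJ)/def2-SVP in the gas phase.

What changes when the energy stops being bare? Zero-point energy is the vibrational energy that a molecule retains even in the lowest state of each of its vibrations. Include it and you arrive at a 21.9 kcal/mol barrier above the minimum at the reactant end of the path, in electronic energy with zero-point energy at ωB97M-V/def2-TZVP//B3LYP-D3(BJ)/def2-SVP in the gas phase. The next kind of energy brings us to a 21.2 kcal/mol barrier above the minimum at the reactant end of the path, in enthalpy at ωB97M-V/def2-TZVP//B3LYP-D3(BJ)/def2-SVP in the gas phase. Seen at the level of the geometries, at B3LYP-D3(BJ)/def2-SVP in the gas phase, enthalpy in place of electronic energy lowers the barrier, counted from the minimum at the reactant end of the path, by 1.6 kcal/mol. And free energy? Here the saddle point stands at a 23.3 kcal/mol barrier above the minimum at the reactant end of the path, in free energy (harmonic, 1 atm) at ωB97M-V/def2-TZVP//B3LYP-D3(BJ)/def2-SVP in the gas phase. Treat the low modes differently and you have a 22.8 kcal/mol barrier above the minimum at the reactant end of the path, in free energy (low modes after Grimme, 1 atm) at ωB97M-V/def2-TZVP//B3LYP-D3(BJ)/def2-SVP in the gas phase. Now switch the standard state, and the harmonic treatment comes to a 23.3 kcal/mol barrier above the minimum at the reactant end of the path, in free energy (harmonic, 1 M) at ωB97M-V/def2-TZVP//B3LYP-D3(BJ)/def2-SVP in the gas phase. With the low modes after Grimme, the same switch yields a 22.8 kcal/mol barrier above the minimum at the reactant end of the path, in free energy (low modes after Grimme, 1 M) at ωB97M-V/def2-TZVP//B3LYP-D3(BJ)/def2-SVP in the gas phase.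

Now keep the structures and put the question to other methods. What does each one say? Keeping the structures of the saddle point and of the minima on both sides as B3LYP-D3(BJ)/def2-SVP gave them, the barrier in electronic energy above the minimum at the reactant end of the path in the gas phase is 22.5 kcal/mol at B3LYP-D3(BJ)/def2-SVP, 21.5 kcal/mol at B3LYP/6-31G(d), 22.0 kcal/mol at B3LYP-D3(BJ)/def2-TZVP, 23.4 kcal/mol at ωB97X-D/6-311+G(d,p) and 22.8 kcal/mol at ωB97M-V/def2-TZVP. Set against the level of the geometries, going from B3LYP-D3(BJ)/def2-SVP to B3LYP-D3(BJ)/def2-TZVP//B3LYP-D3(BJ)/def2-SVP, in electronic energy in the gas phase, moves the barrier, counted from the minimum at the reactant end of the path, by 0.5 kcal/mol: the two values count as about the same. The other comparison runs the same way: going from B3LYP-D3(BJ)/def2-SVP to ωB97X-D/6-311+G(d,p)//B3LYP-D3(BJ)/def2-SVP, in electronic energy in the gas phase, moves the barrier, counted from the minimum at the reactant end of the path, by 0.9 kcal/mol: the two values count as about the same.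

What about the surroundings of the molecule? Take one solvent in two continuum models: the barrier, counted from the minimum at the reactant end of the path, moves by 0.0 kcal/mol on the way from the gas phase into a conductor-like polarizable continuum model of acetonitrile, at B3LYP-D3(BJ)/def2-SVP, in electronic energy: the two values count as about the same, and the barrier, counted from the minimum at the reactant end of the path, moves by 0.3 kcal/mol on the way from the gas phase into the SMD (solvation model based on density) continuum model of acetonitrile, at B3LYP-D3(BJ)/def2-SVP, in electronic energy: the two values count as about the same. Then take the other solvent: the barrier, counted from the minimum at the reactant end of the path, moves by 0.0 kcal/mol on the way from the gas phase into a conductor-like polarizable continuum model of toluene, at B3LYP-D3(BJ)/def2-SVP, in electronic energy: the two values count as about the same, and the barrier, counted from the minimum at the reactant end of the path, moves by 0.1 kcal/mol on the way from the gas phase into the SMD (solvation model based on density) continuum model of toluene, at B3LYP-D3(BJ)/def2-SVP, in electronic energy: the two values count as about the same.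

Where does the step lead? The step has a reaction energy of -12.2 kcal/mol between the minima at the two ends of the path, in electronic energy at ωB97M-V/def2-TZVP//B3LYP-D3(BJ)/def2-SVP in the gas phase. It also has a reaction energy of -1.8 kcal/mol between the minima at the two ends of the path, in electronic energy at B3LYP-D3(BJ)/def2-SVP in the gas phase.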